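Which bonds change in `N#CCC[S:6][O:5][CH2:2][C:3]#[CH:7]>>N#CCC[S@:6]([CH:7]=[C:3]=[CH2:2])=[O:5]`, how large is the barrier of this step, and what margin does a further reaction of its class need?

The reactant `[CH:7]#[C:3][CH2:2][O:5][S:6]CCC#N` has a divalent sulfur, S6, that carries two groups: a cyanoethyl chain and O5. O5 links S6 to C2, a methylene carbon. C2 is joined to C3, the inner carbon of a terminal alkyne, and C7, the outer alkyne carbon, bears one hydrogen. The cyano group ends the chain on the far side of two methylene groups from S6, and no atom of that chain is labelled. The step drawn here, read from left to right, is a [2,3]-sigmatropic rearrangement of a propargylic sulfenate to an allenyl sulfoxide.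

Five atoms take part: S6, O5, C2, C3 and C7. Read from the drawn structures and the bond list, one bond forms, one bond breaks and three bonds change their order. The carbon-oxygen bond C2-O5 breaks, and O5 stays on S6. The new bond is C7-S6, and it joins the two ends of the chain of reacting atoms. O5-S6 rises to a double bond. C3-C2 rises to a double bond. C7-C3, a triple bond in the reactant, drops to a double bond. No hydrogen changes its carbon: C2 keeps two and C7 keeps one. At the saddle point the reacting atoms form a ring of five atoms. The cyanoethyl chain stays on S6 as drawn, and every atom of the reactant remains in the one molecule.

The product `[CH2:2]=[C:3]=[CH:7][S@:6](=[O:5])CCC#N` has two new features: an allene unit, with C3 as its middle carbon, C2 as a methylene end and C7 now bearing S6; and a sulfoxide sulfur, S6, drawn as a stereocentre with O5, C7 and the cyanoethyl chain on it.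

B3LYP-D3(BJ)/def2-SVP, gas phase, for energies, geometries and harmonic frequencies alike; in this class one molecule passes through the saddle point, and both barriers count from the reactant at its lowest located minimum. The energy that vibrations keep at absolute zero, the zero-point energy, differs between starting point and saddle point: that difference is added. This reaction's barrier: 23.2 kcal/mol in electronic energy, 21.7 kcal/mol with zero-point energy; the correction is -1.5 kcal/mol. 66 reactions counted for the class: a median correction of -1.5 kcal/mol, four in five between -1.8 kcal/mol and -1.3 kcal/mol. For a further reaction of the class: its electronic barrier less 1.5 kcal/mol, margin 0.3 kcal/mol: enough in at least four of five counted reactions. For this reaction the median correction gives 21.7 kcal/mol, the computed barrier 21.7 kcal/mol: a gap of 0.0 kcal/mol, inside the margin.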